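In `CO[C@@:1]12[CH:10]=[CH:2][C@@H:8]([CH2:5][CH2:9]1)[C:3](C(F)(F)F)=[C:7]2[N+](=O)[O-]>>CO[c:1]1[cH:10][cH:2][cH:8][c:3](C(F)(F)F)[c:7]1[N+](=O)[O-].[CH2:5]=[CH2:9]`, a methoxy group sits on the bridgehead carbon C1 and a hydrogen on the bridgehead carbon C8, and their ring neighbours C7 and C3 carry a nitro group and a trifluoromethyl group. The step drawn here, read from left to right, is a retro-Diels-Alder loss of an alkene from a bicyclooctadiene to an arene. The reactant `CO[C@@:1]12[CH:10]=[CH:2][C@@H:8]([CH2:5][CH2:9]1)[C:3](C(F)(F)F)=[C:7]2[N+](=O)[O-]` is a bicyclic diene whose two bridgeheads, C1 and C8, are linked by three bridges of two carbons each: the methylene pair C9 and C5, the pair C10 and C2 with a hydrogen on each carbon, and the substituted pair C7 and C3. Double bonds are drawn at C10-C2 and C3-C7, and the bridge of C9 and C5 is saturated. Two bonds break, C1-C9 and C8-C5, one at each bridgehead. C5-C9 rises to a double bond, and C5 and C9 end up as the two carbons of `C=C`. The remaining six carbons, C1, C10, C2, C8, C3 and C7, make up the ring of the arene `CO[c:1]1[cH:10][cH:2][cH:8][c:3](C(F)(F)F)[c:7]1[N+](=O)[O-]`: C1-C10, C1-C7, C2-C8 and C8-C3 gain double-bond character, while C10-C2 and C3-C7, double in the reactant, become ring bonds of the arene. Both bridgeheads are drawn as stereocentres in the reactant, and the arene has none. A solvent model enters by single points alone, on the geometries optimised in the gas phase; a barrier is counted from the reactant at its lowest located minimum; one level serves throughout, B3LYP-D3(BJ)/def2-SVP, and the energies are electronic. For this step a barrier of 27.3 kcal/mol in the gas phase stands beside one of 26.8 kcal/mol in a conductor-like polarizable continuum model of toluene: a change of -0.5 kcal/mol. Across the 158 steps counted in this class, this change of medium moves the barrier by -0.4 kcal/mol in the median; -0.6 kcal/mol to -0.1 kcal/mol covers eight of ten steps; this step is one of the counted; it lies within that span. As for a further step of this class, the estimate of the barrier in the conductor-like model of toluene is the value in the gas phase less 0.4 kcal/mol, the margin being 0.3 kcal/mol, the farthest that the span runs from its median; that margin is on the change of medium alone; more than half of the median shift is margin here (0.3 kcal/mol of 0.4 kcal/mol): the direction carries to a further step, the size much less so. With this step's own numbers the rule reads 27.3 kcal/mol less 0.4 kcal/mol, or 26.9 kcal/mol; in the conductor-like model of toluene the calculation finds 26.8 kcal/mol, and that leaves 0.1 kcal/mol, inside the margin; the barrier in the gas phase, left as it is, lies 0.5 kcal/mol from the value computed in the conductor-like model of toluene.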